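`CC(C)[CH:8](C(C)C)[S:2][S@:7](C)=[O:3]`

Two isopropyl groups sit on C8 in the reaction as drawn, `CC(C)[CH:8](C(C)C)[S:2][S@:7](C)=[O:3]>>CC(C)[C:8](C(C)C)=[S:2].C[S:7][OH:3]`, and C8 also carries one hydrogen, H8, and the sulfur S2. The step drawn here, read from left to right, is a syn elimination of a thiosulfinate over five centres, giving a thiocarbonyl compound and a sulfenic acid. On the left stands one molecule, the thiosulfinate `CC(C)[CH:8]([S:2][S@:7](C)=[O:3])C(C)C`. S2 links C8 to the other sulfur, S7, which bears a methyl group and a double bond to the oxygen O3, and the drawing marks a configuration at S7. On the right stand two molecules. One is the thiocarbonyl compound `CC(C)[C:8](=[S:2])C(C)C`, in which C8 has lost its hydrogen and S2 is bonded to C8 alone. The other is the sulfenic acid `C[S:7][OH:3]`, in which S7 bears the methyl group and O3, and O3 bears the former H8; the drawing marks no configuration at S7 on this side. The reacting atoms C8, S2, S7, O3 and H8 make up a ring of five atoms. H8 passes from C8 to O3: C8-H8 breaks, and H8-O3 is the new bond. S2-S7 breaks as well, which leaves two separate molecules. C8-S2 rises to a double bond, and S7-O3 drops to a single bond. The energies are electronic, in the gas phase; a reaction energy is the difference between the separate, relaxed molecules of the two sides; both levels are run on one set of geometries, from B3LYP-D3(BJ)/def2-SVP. At B3LYP-D3(BJ)/def2-SVP this step's reaction energy is 12.2 kcal/mol; at ωB97M-V/def2-TZVP it is 15.4 kcal/mol; the shift is +3.2 kcal/mol. Among the 83 steps counted for this class, the shift has a median of +4.9 kcal/mol, eight of ten from +2.8 kcal/mol to +6.3 kcal/mol; among those counted, this step lies inside that span. On a further step of the class, add 4.9 kcal/mol to its reaction energy at B3LYP-D3(BJ)/def2-SVP to estimate the one at ωB97M-V/def2-TZVP, usually to within 2.1 kcal/mol, that span's farthest reach from its median; such a margin covers the move from one level to the other and says nothing of the error left at the second. Applied to this step, the rule turns 12.2 kcal/mol into 17.1 kcal/mol (plus 4.9 kcal/mol), against 15.4 kcal/mol at ωB97M-V/def2-TZVP, a gap of 1.7 kcal/mol, inside the margin.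

How often such an estimate holds was counted on some computed cases of the class; for further cases it may hold less often.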